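`CC(C)(C)[C:4]1=[CH:2][CH:1]=[CH:9][CH2:3][S:8](=O)(=O)[CH2:5]1`

A: Read the ring as drawn. It has seven atoms, six carbons and one sulfur. S8 carries two oxygens and stands between two methylene carbons, C3 and C5. The tert-butyl group sits on C4, the ring neighbour of C5. Beyond S8, C3 is joined to C9, which bears one hydrogen and no group.

B: So the two carbons on S8 differ in their neighbours: C5 has a substituted alkene carbon next to it, C3 an unsubstituted one. Where do the double bonds stand?

A: One joins C2 and C4, the other joins C1 and C9, and the single bond C1-C2 links them.

B: Do C1 and C2 bear groups?

A: One hydrogen each. Of the four alkene carbons, C4 alone carries a group.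

B: Now the change itself, as drawn.

A: `CC(C)(C)[C:4]1=[CH:2][CH:1]=[CH:9][CH2:3][S:8](=O)(=O)[CH2:5]1>>CC(C)(C)[C:4](/[CH:2]=[CH:1]\[CH:9]=[CH2:3])=[CH2:5].O=[S:8]=O`

B: Which bonds are touched?

A: C3-S8 breaks and C5-S8 breaks, and S8 leaves with both its oxygens. Two bonds break, and the drawing marks none as forming. The ring opens to a chain of six carbons with C5 and C3 at its two ends, and the tert-butyl group stays on C4. In the drawing, C3-C9, C4-C5 and C1-C2 each rise to a double bond. C9-C1 and C2-C4 each drop to a single bond.

A: As drawn, from left to right, this step is a cheletropic loss of sulfur dioxide from a 2,7-dihydrothiepine 1,1-dioxide to a hexa-1,3,5-triene whose middle double bond is cis along the chain.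

B: Which energies and bond orders do we use along the path?

A: What follows is electronic energy at B3LYP-D3(BJ)/def2-SVP in the gas phase wherever nothing else is named, with each barrier counted from the minimum at the reactant end of the path. Also, by bond order is meant the Wiberg bond order in the IAO basis.

B: Where does the transition state lie?

A: The transition state lies at 53% of the stretch of the path in which the bonds change.

B: What do C3-S8 and C5-S8 look like at that point?

A: 53% into the stretch of the path in which the bonds change, the electronic energy at B3LYP-D3(BJ)/def2-SVP in the gas phase stands at 20.2 kcal/mol above the minimum at the reactant end of the path; C3-S8 is 2.51 Å long (bond order 0.21), C5-S8 is 2.19 Å long (0.38).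

B: How high is that climb?

A: The climb comes out as a 20.2 kcal/mol barrier in electronic energy above the minimum at the reactant end of the path at B3LYP-D3(BJ)/def2-SVP in the gas phase. Beside it stands a 37.3 kcal/mol barrier in electronic energy above the minimum at the reactant end of the path at ωB97M-V/def2-TZVP//B3LYP-D3(BJ)/def2-SVP in the gas phase.

B: How far have the bond changes come at the transition state?

A: Judged by how far the bond changes have come at the transition state, 63% on average (under 40% early, over 60% late), the transition state is late; the per cent of the stretch says where it lies on the way, which is another measure. Along the path the bonds change in one stage.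

B: What still ties S8 to C3 and C5 further along the path?

A: 98% into the stretch of the path in which the bonds change, the electronic energy at B3LYP-D3(BJ)/def2-SVP in the gas phase stands at 14.9 kcal/mol above the minimum at the reactant end of the path; C3-S8 is 2.89 Å long (bond order 0.04), C5-S8 is 2.65 Å long (0.11). The point at 98% of that stretch is not the path's end: its energy stands 2.1 kcal/mol above the minimum at the product end of the path. The calculation gives a 12.8 kcal/mol reaction energy in electronic energy between the minima at the two ends of the path at B3LYP-D3(BJ)/def2-SVP in the gas phase. With the geometries unchanged, a better level, ωB97M-V/def2-TZVP, gives this step a reaction energy of +23.1 kcal/mol.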